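Start with what sits on the reacting atoms in the two partners, `[CH:4]#[N+:7][CH2-:1]` and `CC(C)(C)O[C:6](C)=[CH2:8]`. In the nitrogen partner, C4 carries one hydrogen and is triple-bonded to N7, which bears the formal plus charge. N7 is also bonded to C1, a methylene carbon with the formal minus charge. So the chain C4, N7, C1 has two open ends: a lone hydrogen on C4, two hydrogens and the minus charge on C1. In the alkene, C8 is a plain methylene end with only hydrogens on it. C6, the other end, carries a methyl group and the oxygen of the tert-butoxy group.

Each end of the chain has to bond to one end of the alkene, and there are two ways to pair them. Path 1 is drawn as `[CH:4]#[N+:7][CH2-:1].CC(C)(C)O[C:6](C)=[CH2:8]>>CC(C)(C)O[C@@:6]1(C)[CH2:1][N:7]=[CH:4][CH2:8]1`. Here C4-C8 forms and C1-C6 forms, and the oxygen-bearing carbon ends up bonded to C1. Path 2 is drawn as `[CH:4]#[N+:7][CH2-:1].CC(C)(C)O[C:6](C)=[CH2:8]>>CC(C)(C)O[C@:6]1(C)[CH:4]=[N:7][CH2:1][CH2:8]1`. Here C4-C6 forms and C1-C8 forms, and the oxygen-bearing carbon ends up bonded to C4. Either way two bonds form and the product is a five-membered ring holding one nitrogen. On both paths the double bond C6-C8 drops to a single bond, and the ring keeps one double bond, between N7 and C4.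

The forecaster reasoned that the oxygen on C6 would push electron density onto C8. It reasoned that C6 could then carry positive charge with help from the oxygen lone pair. The forecaster pictured C1 as the carbanion-like end of the dipole and C4 as the electrophilic end. The forecaster assumed that the empty dipole orbital would sit on C4 and would take up electrons from the filled alkene orbital. C4 should then reach for C8, with C1 closing onto C6. Path 2 would pair C4 with the oxygen-bearing C6 and C1 with C8, and the forecaster judged both pairings mismatched. The forecaster expected that path 1 would have the clearly lower barrier.

Here the level is ωB97M-V/def2-TZVP//B3LYP-D3(BJ)/def2-SVP in the gas phase, energies are told in electronic energy and a barrier is measured from the separated molecules, save where something else is named. The blind forecast that path 1 would have the lower barrier does not hold: the barrier in electronic energy above the separated molecules at ωB97M-V/def2-TZVP//B3LYP-D3(BJ)/def2-SVP in the gas phase on path 2, 13.5 kcal/mol, and that on path 1, 14.2 kcal/mol, are about the same.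

Charges are IAO charges and bond orders are Wiberg bond orders in the IAO basis, at B3LYP-D3(BJ)/def2-SVP. With that settled, follow each path to its transition state. On path 1, C4-C8 has covered 28% of the way to its product bond order at the transition state of path 1, and C1-C6 has covered 26% of the way to its product bond order. C4-C8 and C1-C6 are about equally far along at the transition state of path 1. Turning to path 2, C4-C6 has covered 25% of the way to its product bond order at the transition state of path 2, and C1-C8 has covered 29% of the way to its product bond order. At the transition state of path 2, C1-C8 and C4-C6 are about equally far along. The transition state is early in both paths.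

Now the two barriers against each other: the barrier in electronic energy above the separated molecules at ωB97M-V/def2-TZVP//B3LYP-D3(BJ)/def2-SVP in the gas phase of path 1 and that of path 2 lie 0.7 kcal/mol apart, which counts as about the same. Path 2 and path 1 lie too close to name a winner. The two rings come next: the reaction energy in electronic energy between the separate, relaxed molecules of the two sides at ωB97M-V/def2-TZVP//B3LYP-D3(BJ)/def2-SVP in the gas phase on path 2, -69.7 kcal/mol, and that on path 1, -70.2 kcal/mol, are about the same.

What differs at the two saddle points? Look at the ends of the chain. On C4, the charge on C4 at the transition state of path 1, -0.11 e, is more positive than that at the transition state of path 2, -0.14 e. On C1, the charge on C1 at the transition state of path 2, -0.20 e, is more positive than that at the transition state of path 1, -0.23 e. The alkene ends go in these notes too. Path 1 has -0.32 e on C8 at the transition state of path 1 and 0.16 e on C6. Path 2 has -0.39 e on C8 at the transition state of path 2 and 0.22 e on C6.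

One more pair of barriers to keep: the barrier in electronic energy above the separated molecules at B3LYP-D3(BJ)/def2-SVP in the gas phase on path 2, 10.6 kcal/mol, and that on path 1, 11.3 kcal/mol, are about the same.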